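Seeing `[N-:7]=[N+:9]=[O:2].CC[C:6]1=[CH:4]CCCC1>>CC[C@:6]12CCCC[C@H:4]1[O:2][N:9]=[N:7]2`, one would think first of how poor a dipole the three-atom molecule on the left should be. The step drawn here, read from left to right, is a 1,3-dipolar cycloaddition of nitrous oxide to an alkene. Partner A is `[N-:7]=[N+:9]=[O:2]`, which bears O2, N7 and N9, and partner B is `CC[C:6]1=[CH:4]CCCC1`, which bears C4 and C6. The drawing shows what has to change. Two bonds form, O2-C4 and N7-C6, and they close a ring of five atoms, O2, N9, N7, C6 and C4, fused to the six-membered carbon ring. C4-C6 drops to a single bond. O2-N9 drops to a single bond as well. C6 carries the ethyl group and becomes a quaternary centre in the product, while C4 keeps its hydrogen.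

The forecaster reasoned that a stable, weakly polarizable partner A with a wide frontier gap would add to a simple alkene only with difficulty. The ethyl group and the ring carbons on C6 should make partner B electron-rich and raise its filled pi orbital, and that should ease the addition somewhat. The quaternary centre growing at C6 should resist the approach of the nitrogen. The forecaster judged the barrier above the complex of the two partners from this balance. The nitrogen end was thought to be the more strongly bonding terminus. A nitrogen-carbon bond should also be intrinsically longer than an oxygen-carbon bond, and the quaternary centre should push the nitrogen somewhat farther away. The two forming bonds should therefore be of similar length at the transition state, with O2-C4 expected to be slightly the longer. The forecaster reasoned that an exothermic step with a hard climb would place the transition state neither very early nor very late. The forecaster concluded that it would be central.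

The optimised saddle point has a single imaginary frequency of 444i cm-1, and along the path the bonds change in one stage. How far apart are the reacting atoms at that point? The calculation has O2-C4 measuring 2.11 Å at the transition state. The forecast of 2.30 Å for O2-C4 was 0.19 Å too long. For the second forming bond, the structure shows N7-C6 measuring 2.00 Å. The forecast of 2.20 Å for N7-C6 was 0.20 Å too long. The finished ring has O2-C4 measuring 1.44 Å at the product end of the path and N7-C6 measuring 1.50 Å. The imaginary mode stretches both forming bonds: O2-C4 makes up 43% of the stretching of the two forming bonds in the imaginary mode, and N7-C6 makes up 57% of the stretching of the two forming bonds in the imaginary mode.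

How far have the bonds come by the saddle point? The charges are IAO charges and the bond orders are of Wiberg's kind, in the IAO basis, at B3LYP-D3(BJ)/def2-SVP. The forming bonds show O2-C4 with a bond order of 0.33 at the transition state and N7-C6 with a bond order of 0.44. Among the bonds already present, the structure has O2-N9 with a bond order of 1.38, C4-C6 with a bond order of 1.41 and N7-N9 with a bond order of 2.06. In terms of progress, O2-C4 has made 36% of its change in bond order, and N7-C6 has made 47% of its change in bond order. Over the pair, the two forming bonds have made 41% of their change in bond order on average, with a synchronicity of 0.87 at the transition state. On the character of this saddle point, the blind forecast that the transition state would be central holds: this is a central transition state.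

The energies come next. Here the level is ωB97M-V/def2-TZVP//B3LYP-D3(BJ)/def2-SVP in the gas phase, energies are told in electronic energy and a barrier is measured from the complex of the two partners, save where something else is named. The step as a whole has a reaction energy of -9.1 kcal/mol at ωB97M-V/def2-TZVP//B3LYP-D3(BJ)/def2-SVP in the gas phase, in electronic energy, between the minima at the two ends of the path. Which pair of frontier orbitals lies closer? The gap from the HOMO of partner B to the LUMO of partner A at B3LYP-D3(BJ)/def2-SVP, 5.8 eV, is smaller than the gap from the HOMO of partner A to the LUMO of partner B at B3LYP-D3(BJ)/def2-SVP, 10.0 eV. What does it cost to bring the two molecules into their saddle-point shapes? The electronic distortion energy of partner B at B3LYP-D3(BJ)/def2-SVP in the gas phase, 11.2 kcal/mol, is smaller than that of partner A, 37.6 kcal/mol. Against that cost stands an electronic interaction energy of -24.6 kcal/mol between the two distorted partners at the transition state at B3LYP-D3(BJ)/def2-SVP in the gas phase. The 37.6 kcal/mol of electronic energy to distort partner A, the 11.2 kcal/mol of electronic energy to distort partner B and the electronic interaction energy of -24.6 kcal/mol between them add up to the barrier of 24.2 kcal/mol in electronic energy above the separated molecules at B3LYP-D3(BJ)/def2-SVP in the gas phase. The final figure for the climb is a 33.1 kcal/mol barrier at ωB97M-V/def2-TZVP//B3LYP-D3(BJ)/def2-SVP in the gas phase, in electronic energy, above the complex of the two partners. The blind forecast of 26.0 kcal/mol for the barrier in electronic energy above the complex of the two partners at ωB97M-V/def2-TZVP//B3LYP-D3(BJ)/def2-SVP in the gas phase was 7.1 kcal/mol too low.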